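How does the step `Clc1cccc([S@@:8]([S:7][CH3:1])=[O:3])c1>>[CH2:1]=[S:7].Clc1cccc([S:8][OH:3])c1` run, bond by bond?

Let us begin with the bonds that have to be made and broken. H1-O3 forms, H1-C1 breaks and S7-S8 breaks. The step drawn here, read from left to right, is a syn elimination of a thiosulfinate over five centres, giving a thiocarbonyl compound and a sulfenic acid.

Now read the left side of the arrow slowly, atom by atom. C1 is a methyl carbon, and H1 is one of its three hydrogens. C1 is bonded to S7, S7 is bonded to S8, and S8 carries O3 as well as the benzene ring with its chlorine. Then read the right side. The fragment `[CH2:1]=[S:7]` holds C1 and S7, and C1-S7 rises to a double bond. The fragment `Clc1cccc([S:8][OH:3])c1` holds the ring, S8, O3 and H1; S8-O3 drops to a single bond, and the former H1 is now bonded to O3. So H1 has to pass from C1 to O3, and the two fragments part at S7-S8. Keep these labels at hand; the path is told in them.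

The structures leave open where the transition state lies and how the bonds move against each other, and for those we turn to the calculation. Two conventions first. Unless something else is named, an energy here is an electronic energy at B3LYP-D3(BJ)/def2-SVP in the gas phase and a barrier is counted from the minimum at the reactant end of the path. By bond order is meant the Wiberg bond order in the IAO basis.

The atoms to watch along the path are H1, C1, O3, S7 and S8. In the calculation, 1% into the stretch of the path in which the bonds change, the electronic energy at B3LYP-D3(BJ)/def2-SVP in the gas phase stands at 2.2 kcal/mol above the minimum at the reactant end of the path; H1-O3 is 2.02 Å long (bond order 0.05), H1-C1 is 1.11 Å long (0.90), S7-S8 is 2.27 Å long (0.71).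

Where does the transition state lie? The transition state lies at 58% of the stretch of the path in which the bonds change. At that point the calculation finds a barrier of 18.1 kcal/mol at B3LYP-D3(BJ)/def2-SVP in the gas phase, in electronic energy, above the minimum at the reactant end of the path. Beside it stands a barrier of 29.8 kcal/mol at ωB97M-V/def2-TZVP//B3LYP-D3(BJ)/def2-SVP in the gas phase, in electronic energy, above the minimum at the reactant end of the path.

How far have the bonds come there? The three forming and breaking bonds have made 58% of their change in bond order at the transition state, on average: by that measure (under 40% early, over 60% late) it is central; where it lies on the way, in per cent of the stretch, is another measure.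

Now the hydrogen. Do H1-C1 and H1-O3 change together or one after the other? Along the path H1-C1 and H1-O3 change together. H1-C1 has made half of its change by 56% of the stretch of the path in which the bonds change, and H1-O3 has made half of its change by 57% of that stretch.

The bond between the two sulfur atoms is S7-S8. S7-S8 has made half of its change by 56% of that stretch. As for the shape of the route, the path runs in one stage.

Look again at H1-O3, H1-C1 and S7-S8. On the computed path, 100% into the stretch of the path in which the bonds change, the electronic energy at B3LYP-D3(BJ)/def2-SVP in the gas phase stands at 13.0 kcal/mol above the minimum at the reactant end of the path; H1-O3 is 1.00 Å long (bond order 0.77), H1-C1 is 1.95 Å long (0.09), S7-S8 is 2.87 Å long (0.16). The step as a whole carries a reaction energy of 12.6 kcal/mol at B3LYP-D3(BJ)/def2-SVP in the gas phase, in electronic energy, between the minima at the two ends of the path. The def2-SVP basis is too small for the bonds of oxidised sulfur. This step's reaction energy is better taken from ωB97M-V/def2-TZVP, which on the same geometries gives +22.3 kcal/mol.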